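`CCC(=O)c1cccc[c:6]1[O:2]/[C:9](C)=[N:5]/C>>CCC(=O)c1cccc[c:6]1[N:5](C)[C:9](C)=[O:2]`

`C/[N:5]=[C:9](\C)[O:2][c:6]1ccccc1C(F)F>>C[N:5]([C:9](C)=[O:2])[c:6]1ccccc1C(F)F`

Read from left to right, both reactions drawn here are of one class: each is a Chapman rearrangement.

One change separates the two structures: the ring substituent ortho to the aryl oxygen. The propanoyl member has a propanoyl group there, a ketone carbonyl bonded directly to the ring and to an ethyl group. The difluoromethyl member has a difluoromethyl group there, one carbon carrying two fluorines and a hydrogen. Everything else is identical.

Each reactant is an aryl imidate. The benzene ring is bonded through C6 to O2, and O2 is bonded to C9. C9 carries a methyl group and is double-bonded to N5, which carries a methyl group of its own.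

Position of the changed group: it stands on the ring carbon next to C6, and C6 is a reacting atom. The group is therefore on a neighbour of a reacting atom, and the group itself makes and breaks no bond as drawn.

Bond changes, the same in both members: C6-N5 forms and C6-O2 breaks, with the ring carbon passing from oxygen to nitrogen. O2-C9 rises to a double bond, and C9-N5 drops to a single bond.

The products are tertiary amides. N5 carries the aryl ring, its methyl group and an acetyl group made up of C9, O2 and the methyl on C9, and the ortho group stands on the ring as it did in the reactant.

Two barriers that lie 1.0 kcal/mol or less apart count as too close to call; both media use one set of geometries, optimised in the gas phase; for either member a barrier is the height above the reactant at its lowest located minimum; all barriers here are electronic energies from one level, B3LYP-D3(BJ)/def2-SVP.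

In the gas phase, the propanoyl member has a barrier of 33.7 kcal/mol and the difluoromethyl member one of 38.0 kcal/mol: the propanoyl member has the lower barrier, by 4.3 kcal/mol.

For the propanoyl member the barrier in a conductor-like polarizable continuum model of toluene is 33.4 kcal/mol, for the difluoromethyl member it is 36.9 kcal/mol: the two lie 3.5 kcal/mol apart, and the propanoyl member has the lower barrier.

From the gas phase to the conductor-like model of toluene the propanoyl member's barrier moves by -0.3 kcal/mol and the difluoromethyl member's by -1.1 kcal/mol; the gap between the two, counted as the difluoromethyl member's barrier less the propanoyl member's, changes from +4.3 kcal/mol to +3.5 kcal/mol, by 0.8 kcal/mol.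

For the 178 pairs counted in this class, which 132 reactions make up, the same change of medium moves a barrier by 1.1 kcal/mol in the median and a pair's gap by 0.4 kcal/mol, sizes without sign; eight of ten gaps move by 0.8 kcal/mol or less; counted over the 99 pairs whose gap is called in the gas phase: the same order in the conductor-like model of toluene in 85, the other order in none, too close to call in 14; this pair is one of those counted.

Turning to a further pair of the class, the gap in the conductor-like model of toluene is usually found within 0.8 kcal/mol of the gap in the gas phase; a barrier by itself moves by 1.1 kcal/mol in the median, at least twice as far as a gap (0.4 kcal/mol); these numbers are on the change of medium alone, not on how true the continuum model is.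

With 0.8 kcal/mol, the move of this pair's gap lies within the allowance of 0.8 kcal/mol; the pair's order holds: the propanoyl member has the lower barrier in the gas phase and in the conductor-like model of toluene.

How often such an estimate holds was counted on some computed cases of the class; for further cases it may hold less often.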